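Which bonds have to be made and broken in this step, and what does each reacting atom bear on the two sides: `CC(C)Cc1ccc(-[c:4]2[n:5][s:9][c:3](=O)[o:1]2)cc1>>CC(C)Cc1ccc([C:4]#[N+:5][S-:9])cc1.O=[C:3]=[O:1]`?

The step drawn here, read from left to right, is a loss of carbon dioxide from a 1,3,4-oxathiazol-2-one to a nitrile sulfide.

Two bonds have to break, C4-O1 and S9-C3, and no bond forms between atoms that were apart. Two further bonds stay in place and change their order, C4-N5 and C3-O1.

Take the reactant `CC(C)Cc1ccc(-[c:4]2[n:5][s:9][c:3](=O)[o:1]2)cc1` atom by atom. It holds a five-membered ring of C4, N5, S9, C3 and O1, and it has no formal charges. C4 is the ring carbon that bears the aryl group, and inside the ring it is bonded to N5 and O1. N5 has two ring neighbours, C4 and S9, and carries no hydrogen. S9 links N5 to C3. C3 is the carbonyl carbon: it stands between S9 and O1 and bears an exocyclic oxygen through a double bond. O1 is the ring oxygen, between C3 and C4. The aryl group on C4 is a benzene ring with an isobutyl group at the para position.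

Now the changes. C4-O1 breaks and S9-C3 breaks, and the five-membered ring opens into two molecules. C4-N5 rises to a triple bond, and C3-O1 rises to a double bond.

New on the one side is `CC(C)Cc1ccc([C:4]#[N+:5][S-:9])cc1`, with the chain C4, N5, S9: C4 bears the aryl group and a triple bond to N5, N5 has a positive formal charge, and S9 is terminal with a negative formal charge. New on the other side is `O=[C:3]=[O:1]`, in which C3 bears two double bonds to oxygen, one of them to O1.

In this class one molecule passes through the saddle point; level, geometries and harmonic frequencies: B3LYP-D3(BJ)/def2-SVP; an ideal gas, 298.15 K, 1 atm; barriers count from the reactant at its lowest located minimum.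

The Gibbs free energy of activation is the electronic barrier plus the changes in zero-point energy and thermal enthalpy, plus the entropy term, which is minus the temperature times the change in entropy.

The barrier goes from 33.5 kcal/mol in electronic energy to 30.0 kcal/mol in free energy: by -3.5 kcal/mol.

One molecule keeps its translation and nearly all its rotation: the entropy term alone comes to -2.0 kcal/mol.

Over 197 counted reactions of the class: a median of -3.4 kcal/mol, -4.0 kcal/mol to -2.9 kcal/mol for four in five; here it lies inside that range.

A margin of 0.6 kcal/mol around the electronic barrier less 3.4 kcal/mol took in at least four in five of these reactions: keep it for a further reaction.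

33.5 kcal/mol less 3.4 kcal/mol leaves 30.1 kcal/mol; computed: 30.0 kcal/mol; the gap, 0.1 kcal/mol, lies inside the margin. With the geometries unchanged, a better level, ωB97M-V/def2-TZVP, gives this step an electronic barrier of 41.0 kcal/mol.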